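`CC[c:8]1[n:3][n:7](C)[c:5](=O)[o:2]1`

Two bonds have to break in this step, C8-O2 and N7-C5, and no bond is drawn as forming: `CC[c:8]1[n:3][n:7](C)[c:5](=O)[o:2]1>>CC[C:8]#[N+:3][N-:7]C.O=[C:5]=[O:2]`. The step drawn here, read from left to right, is a loss of carbon dioxide from a 1,3,4-oxadiazol-2(3H)-one to a nitrile imine.

The ring of the reactant `CC[c:8]1[n:3][n:7](C)[c:5](=O)[o:2]1` has five atoms: C8, N3, N7, C5 and O2. N3 stands between C8 and N7 and is bonded to both, while O2 stands between C8 and C5. C8 bears the ethyl group, N7 bears the methyl group, and C5 carries an oxygen outside the ring as a carbonyl group. Breaking C8-O2 and N7-C5 cuts the ring in two places. C5, O2 and the carbonyl oxygen leave as carbon dioxide, `O=[C:5]=[O:2]`. What remains is the open chain `CC[C:8]#[N+:3][N-:7]C`, drawn with a triple bond between C8 and N3, a formal positive charge on N3 and a formal negative charge on N7. C8 keeps the ethyl group in that chain, and N7 keeps the methyl group. C5 and O2 stay bonded to each other, and so do N3 and N7.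

Throughout, energies are given in electronic energy at B3LYP-D3(BJ)/def2-SVP in the gas phase, unless something else is named, and a barrier is counted from the minimum at the reactant end of the path. In the same way, the charges are IAO charges and the bond orders are of Wiberg's kind, in the IAO basis.

The atoms to watch are C8 and O2, and N7 and C5: at 2% of the stretch of the path in which the bonds change the electronic energy at B3LYP-D3(BJ)/def2-SVP in the gas phase is 9.8 kcal/mol above the minimum at the reactant end of the path, with C8-O2 at 1.51 Å (bond order 0.95), N7-C5 at 1.38 Å (1.11).

Do C8-O2 and N7-C5 change together, or one after the other? Along the path C8-O2 changes before N7-C5. In detail, C8-O2 is half changed at 25% of the stretch of the path in which the bonds change, and N7-C5 is half changed at 54% of that stretch. The path runs in one stage.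

Where does the transition state lie? The transition state comes at 53% of the stretch of the path in which the bonds change.

How far have the two breaking bonds come by then? The two breaking bonds have made 70% of their change in bond order at the transition state, on average: by that measure (under 40% early, over 60% late) it is late; where it lies on the way, in per cent of the stretch, is another measure. Of the pair, at the transition state, C8-O2 is further along than N7-C5.

How high does the path climb to reach that saddle point? The calculation gives a barrier in electronic energy above the minimum at the reactant end of the path at B3LYP-D3(BJ)/def2-SVP in the gas phase that comes to 54.2 kcal/mol, and beside it stands a barrier in electronic energy above the minimum at the reactant end of the path at ωB97M-V/def2-TZVP//B3LYP-D3(BJ)/def2-SVP in the gas phase that comes to 59.7 kcal/mol.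

At the saddle point, the bonds to read are again C8-O2 and N7-C5: at 53% of the stretch of the path in which the bonds change the electronic energy at B3LYP-D3(BJ)/def2-SVP in the gas phase is 54.2 kcal/mol above the minimum at the reactant end of the path, with C8-O2 at 2.52 Å (bond order 0.10), N7-C5 at 1.67 Å (0.61). At 53% of that stretch the path is not yet at its end: the energy there lies 11.0 kcal/mol above the minimum at the product end of the path. The step as drawn comes to a reaction energy of 43.2 kcal/mol in electronic energy between the minima at the two ends of the path at B3LYP-D3(BJ)/def2-SVP in the gas phase.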